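`CC(C)(C)[N+:6](=[CH2:7])[O-:8].C[C:3]#[CH:4]>>CC(C)(C)[N:6]1[CH2:7][C:3](C)=[CH:4][O:8]1`

`CC(C)(C)[N+:6](=[CH2:7])[O-:8].Cl[C:3]#[CH:4]>>CC(C)(C)[N:6]1[CH2:7][C:3](Cl)=[CH:4][O:8]1`

The two reactions drawn here belong to one class: read from left to right, each is a 1,3-dipolar cycloaddition of a nitrone to an alkyne.

What stays the same in both reactions is the nitrone: its methylene carbon C7 is double-bonded to N6, and N6 carries a positive formal charge, a tert-butyl group and the oxygen O8, which has a negative formal charge. The partner in each case is a terminal alkyne with the triple bond C3-C4, and C4 carries a hydrogen. In the methyl member and the chloro member alike, C7-C3 forms and O8-C4 forms. C7-N6 drops to a single bond, and C3-C4 goes from a triple bond to a double bond. No atom leaves either molecule, and no bond is drawn as breaking outright. The one group that is changed sits on C3: the methyl member has a methyl group there, and the chloro member has a chlorine atom. It is therefore attached directly to an atom that gains a bond. Each product is a neutral ring of five atoms, joined in the order N6, C7, C3, C4, O8 and back to N6, and it keeps the tert-butyl group on N6 and the changed group on C3.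

The barriers are told in electronic energy, all of them at B3LYP-D3(BJ)/def2-SVP; a gap is called only where it is larger than 1.0 kcal/mol; the geometries come from the gas phase for both media; a barrier means, for both members, the height above the separated molecules. In the gas phase, the methyl member has a barrier of 11.3 kcal/mol and the chloro member one of 8.2 kcal/mol: the chloro member has the lower one, by 3.1 kcal/mol. In a conductor-like polarizable continuum model of toluene the barrier is 13.1 kcal/mol for the methyl member and 9.6 kcal/mol for the chloro member: the chloro member has the lower one, by 3.5 kcal/mol. The change from the gas phase to the conductor-like model of toluene moves the methyl member's barrier by +1.8 kcal/mol and the chloro member's by +1.4 kcal/mol; taken as the chloro member's barrier less the methyl member's, the gap is -3.1 kcal/mol in the gas phase and -3.5 kcal/mol in the conductor-like model of toluene, a move of 0.4 kcal/mol. Across 266 counted pairs of 274 reactions in this class, barriers move by 2.2 kcal/mol in the median, gaps by 0.2 kcal/mol, each taken without its sign; in eight of ten pairs the gap moves by 0.4 kcal/mol at most; among the 183 pairs with a called gap in the gas phase the order is the same in the conductor-like model of toluene for 173, the other way round for none and too close to call for 10; the count holds this pair too. Where a further pair of the class comes in, the gap in the conductor-like model of toluene is usually found within 0.4 kcal/mol of the gap in the gas phase; against a gap's 0.2 kcal/mol, a barrier's own median move is 2.2 kcal/mol: twice as much or more; these numbers are on the change of medium alone, not on how true the continuum model is. Here the gap moves by 0.4 kcal/mol and so lies within the 0.4 kcal/mol that eight of ten keep; the order of the two holds, with the chloro member the lower in the gas phase as in the conductor-like model of toluene.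

How often such an estimate holds was counted on some computed cases of the class; for further cases it may hold less often.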